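`[Pd+:4](<-[OH:3][B-:2](O)(O)[c:1]1ccc(cc1)F)(<-[P:5](C(C)(C)C)(C)C(C)(C)C)[c:6]1c(nc2nc(cc(n21)C)C)CSc1[nH]c2c(cccc2)n1`

Next to the metal sit a fused heteroaryl on C6, a boronate held through O3, and a phosphine. The step reads: `[Pd+:4](<-[OH:3][B-:2](O)(O)[c:1]1ccc(cc1)F)(<-[P:5](C(C)(C)C)(C)C(C)(C)C)[c:6]1c(nc2nc(cc(n21)C)C)CSc1[nH]c2c(cccc2)n1>>[Pd:4](<-[OH:3][B:2](O)O)([c:6]1n2c(C)cc(nc2nc1CSc1[nH]c2c(n1)cccc2)C)(<-[P:5](C(C)(C)C)(C)C(C)(C)C)[c:1]1ccc(F)cc1`

The heteroaryl joins an imidazole ring to a pyrimidine ring, with methyl groups on the pyrimidine and a sulfur-linked benzimidazole arm on the carbon beside C6. B2 carries O3, two further hydroxyl groups and a fluorophenyl ring. The phosphine is di-tert-butylmethylphosphine, bound through P5. At the start C1 is bound to B2 and already reaches the fourth site on Pd4. The change drawn is a transmetalation from a bound boronate. Everything that follows comes from a single calculation on this step. The energies and coordinates were computed with OrbMol v2 (a neural network potential). Before any of it was run, a forecaster saw the drawing alone.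

The forecaster read palladium as a cationic square-planar centre, with the last site, opposite P5, weakly filled by C1, and took the aryl group to be pre-organised. It reasoned that no ligand had to leave, and that the electron-rich C1-B2 bond only had to shift toward the electrophilic metal through the four-membered ring of Pd4, O3, B2 and C1. The ate form of boron looked to it like a long, polarised, easily broken bond, with the para fluorine counting for little. As that bond broke, the forecaster pictured B2 relaxing toward a neutral trigonal boric acid still held through O3, and the aryl ring turning to stand roughly perpendicular to the coordination plane. O3 sat opposite the strongly donating C6, so its weak bond to palladium was expected to stretch at modest cost. From all this the forecaster called for a low barrier and a saddle point early to midway, with the forming bond only modestly shortened. It judged the step strongly downhill, as a weak contact became a full metal-aryl bond and the charge separation vanished, even with the carbon ligands cis and the boric acid weakly held.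

Now the calculation. The bond Pd4-C1 is completed, and C1-B2 is lost. Take the bond to the metal first. Pd4-C1 is 2.34 Å at the outset, 2.13 Å at the top and 2.03 Å at the finish. The guess for the forming bond at the saddle point, 2.20 Å, was 0.07 Å too long. The bond to boron comes next. C1-B2 runs from 1.65 Å at the outset to 2.00 Å at the top. On the breaking bond at the saddle point the forecaster named 1.85 Å, which is 0.15 Å too short.

Then the shape round the metal and round boron. At the top C1 stands opposite P5, and O3 opposite C6. The angle C1-Pd4-O3 is 67° at the outset, 77° at the top and 87° at the finish. The sum of the three oxygen-boron-oxygen angles at B2 goes from 328° at the outset to 343° at the top and to 360° at the finish. The angle C6-Pd4-O3 moves from 166° at the outset to 165° at the top and to 168° at the finish. At the top Pd4-P5 measures 2.37 Å; it is 2.29 Å at the outset and 2.47 Å at the finish. The potential approximates ωB97M-V with def2-TZVPD. The last bond to read is the one to the heteroaryl. Pd4-C6 reads 1.98 Å at the top, against 1.97 Å at the outset and 1.97 Å at the finish.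

Now the energies. Barriers count from the starting form, as gas-phase electronic energy. The step needs a climb of 9.9 kcal/mol to the saddle point. One initial conformer underlies the barrier. For the barrier the guess stood at 9.0 kcal/mol, 0.9 kcal/mol too low. The profile also holds a return barrier of 18.3 kcal/mol. Counted from the start, the final form is 8.4 kcal/mol lower. On the end minus the start the forecaster gave -18.0 kcal/mol, which is 9.6 kcal/mol too low. No further arrangement of the groups round palladium was computed.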